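What changes in this step, and between which atoms? Start with what sits on the reacting atoms in the reaction as drawn: `CC(=O)[C:7](C)=[N+:6]=[N-:1].Cl[C:3]#[CH:4]>>CC(=O)[C@@:7]1(C)[N:6]=[N:1][C:3](Cl)=[CH:4]1`. C7 carries a methyl group and an acetyl group, C3 carries a chlorine atom, and C4 carries a hydrogen atom.

The step drawn here, read from left to right, is a 1,3-dipolar cycloaddition of a diazo compound to an alkyne.

The diazo compound is `CC(=O)[C:7](C)=[N+:6]=[N-:1]`, in which C7, N6 and N1 form a chain, with a formal positive charge on N6 and a formal negative charge on N1. Its partner, `[CH:4]#[C:3]Cl`, is chloroethyne, whose triple bond joins C3 and C4. The product, `CC(=O)[C@:7]1(C)[CH:4]=[C:3](Cl)[N:1]=[N:6]1`, holds a ring of five atoms: C7, N6, N1, C3 and C4. Two bonds form, C7-C4 and N1-C3, and no bond breaks outright. C7-N6 drops to a single bond. C4-C3, triple on the left, is drawn double on the right. The product carries no formal charges, and the drawing gives C7 a defined configuration.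

Both levels are run on one set of geometries, from B3LYP-D3(BJ)/def2-SVP; reaction energies are differences between the separate, relaxed molecules of the two sides; all energies are electronic energies in the gas phase. This step's reaction energy reads -43.9 kcal/mol at B3LYP/def2-SVP and -50.7 kcal/mol at B3LYP-D3(BJ)/def2-SVP; the shift is -6.8 kcal/mol. Within the class, over 479 counted steps, the median shift is -7.3 kcal/mol, with eight of ten between -9.5 kcal/mol and -5.5 kcal/mol; among those counted, this step lies inside that span. On a further step of the class, the class's rule gives its reaction energy at B3LYP-D3(BJ)/def2-SVP as the one at B3LYP/def2-SVP less 7.3 kcal/mol, usually to within 2.2 kcal/mol, that span's farthest reach from its median; the margin is on the shift between the two levels alone, not on how accurate either level is. This step by the rule: -43.9 kcal/mol less 7.3 kcal/mol comes to -51.2 kcal/mol; at B3LYP-D3(BJ)/def2-SVP the calculation gives -50.7 kcal/mol; the difference, 0.5 kcal/mol, is inside the margin.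

How often such an estimate holds was counted on some computed cases of the class; for further cases it may hold less often.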